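What barrier does this rearrangement carry in two kinds of calculation on one set of geometries, where does the step stand among its like, and what does that give for a next step? The drawing `C[N:8]([CH:5]=O)[C:9](O)=[O:4]>>C/[N:8]=[C:9](\O)[O:4][CH:5]=O` puts three groups on N8: a methyl group, the formyl carbon C5 and the carboxyl carbon C9. A carbon-oxygen bond forms, a carbon-nitrogen bond breaks, a carbon-nitrogen single bond becomes a double bond and a carbon-oxygen double bond becomes a single bond: this pattern the step shares with the other members of its class, steps that start from one molecule, all from two public data sets, all recomputed alike. Of a structure only the changing bonds, and which of them have an atom in common, decide on membership; 10 non-hydrogen atoms is the largest member's size. C5 bears one hydrogen and a doubly bonded oxygen; C9 bears a hydroxyl group and the doubly bonded O4. N8 carries no hydrogen. In the reactant, O4 and C5 are linked only through C9 and N8, three bonds apart. In the same step C5-O4 forms and N8-C5 breaks, N8-C9 rises to a double bond and C9-O4 drops to a single bond. At the saddle point the reacting atoms C5, O4, C9 and N8 form a ring of four atoms. The product `C/[N:8]=[C:9](\O)[O:4][CH:5]=O` is an isomer of the reactant: O4 now joins C9 to the formyl carbon C5, and N8 bears the methyl group and the double bond to C9. As drawn, the methyl group on N8 and the hydroxyl group on C9 stand on the same side of that double bond. On geometries from B3LYP-D3(BJ)/def2-SVP throughout: electronic energies in the gas phase, with barriers from the minimum at the reactant end of the path. This step's barrier reads 40.9 kcal/mol at M06-2X/def2-TZVP and 39.7 kcal/mol at ωB97M-V/def2-TZVP, a move by -1.2 kcal/mol. Eight of ten of the 122 steps of its class computed alike show a move between -3.6 kcal/mol and -1.6 kcal/mol, with a median of -2.3 kcal/mol: this step lies over the upper end of that span. An estimate for a next step of the class computed alike: its barrier at M06-2X/def2-TZVP and the class's median on top, 1.3 kcal/mol either way, for the barrier at ωB97M-V/def2-TZVP; eight of ten or more of the counted steps bear that out. If nothing is added, this step's barrier at M06-2X/def2-TZVP is 1.2 kcal/mol off the one at ωB97M-V/def2-TZVP; the class's median added gives a sum of 38.6 kcal/mol, 1.1 kcal/mol away: within the allowance; the allowance is the longer of the span's two sides from the median, so a step beyond the end nearer the median can still lie within the allowance. This step is itself among the 122 steps counted.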